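`C(F)(F)(F)Oc1ccc(Oc2ccc([S:8](=[O:9])(=O)[C@:2]3(CCC4(CCNCC4)C3)[C:1]([NH:4][c:5]3[n:7]ccs3)=[O:6])cc2)cc1`

The part that moves is C1-N4, the bond joining the carbonyl carbon to the amide nitrogen, which carries H4 and the thiazole carbon C5. Here is the molecule: `C(F)(F)(F)Oc1ccc(Oc2ccc([S:8](=[O:9])(=O)[C@:2]3(CCC4(CCNCC4)C3)[C:1]([NH:4][c:5]3[n:7]ccs3)=[O:6])cc2)cc1`

What happens here is a rotation about the bond from carbon to nitrogen in an N-aryl amide. The side of O6 is held by H4 in the starting form and by C5 in the final form. Behind both energies and geometries stands a neural network potential, OrbMol v2.

A blind forecast came first, from someone given the drawing, the type of step and a note on the start, and no number. The forecaster saw C5 and its thiazole ring pushed against the crowded quaternary C2, which carries the sulfonyl group, and judged this an unusual amide geometry. The final arrangement looked ordinary to the forecaster, with H4 reaching toward the sulfonyl side for a hydrogen bond and O6 sitting beside the thiazole sulfur in a favourable contact, so the end was placed clearly below the start, by somewhat more than the plain preference of a secondary amide. The barrier, counted from that strained start, was judged modest: turning the axis broke the sharing between the N4 lone pair and the carbonyl, and that lone pair was already partly given to the electron-poor thiazole. The crowded C2 was also taken to destabilise the start, which helped keep the climb short. The sulfonyl group was thought to pull slightly the other way, by making C1 hungrier for the lone pair. At the transition state the forecaster pictured C1-N4 giving up its partial double-bond character and stretching toward a single bond to a pyramidalised nitrogen.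

Gas-phase electronic energy is meant, counted from the starting minimum. The calculation finds a climb of 7.7 kcal/mol to the saddle point, with 13.0 kcal/mol for the reverse step. The path was followed from one initial conformer. Counted from the start, the final form is 5.3 kcal/mol lower. For the barrier the guess came to 11.0 kcal/mol, 3.3 kcal/mol too high. The guess for end minus start, -6.0 kcal/mol, came out 0.7 kcal/mol too low. Just one of the two paths over the top was followed.

Now the axis itself. C1-N4 reads 1.45 Å at the top of the barrier, against 1.37 Å in the starting form and 1.37 Å in the final form. The forecast of 1.43 Å for the axis at the saddle point proved 0.02 Å too short. In the starting form the sum of the three bond angles at N4 is 358°, at the top of the barrier about 355°, in the final form 358°. At the top of the barrier C1-O6 comes to 1.20 Å; it is 1.22 Å in the starting form and 1.21 Å in the final form.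

Now the motion in detail. The torsion O6-C1-N4-H4 passes from about -5° through 74° at the top of the barrier to about 165°, and the torsion O6-C1-N4-C5 moves from about -170° in the starting form to -78° at the top of the barrier and to about 0° in the final form. At the top of the barrier both groups on N4 lean toward O6, one on each face of the carbonyl plane. At the top of the barrier the distance H4···O9 comes to 2.6 Å; it is 3.9 Å in the starting form and 2.0 Å in the final form.

Two neighbours join in. A turn about N4-C5 comes with the motion: the tilt about N4-C5, counted from flat, is about 85° in the starting form, about 20° at the top of the barrier and about 65° in the final form. The group joined through C1-C2 turns as well: at the top of the barrier the torsion O6-C1-C2-S8 comes to -91°; it is about -90° in the starting form and about -125° in the final form.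

One last note for the file. OrbMol v2 approximates ωB97M-V/def2-TZVPD.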